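How high is the barrier of this step, and how much does the number differ from one level of theory to another?

Let us begin with the drawing: `C[C@H:6]1[CH:1]=[C:5](c2ccccc2)[CH2:9][S:3]1(=O)=O>>C/[CH:6]=[CH:1]\[C:5](c1ccccc1)=[CH2:9].O=[S:3]=O`. On the left, S3 carries two oxygens and is bonded to two carbons, C6 and C9. C6 bears a methyl group and C9 is a methylene carbon. The phenyl group sits on C5, and C5 is joined by a double bond to C1. These five atoms make up the ring. On the right, the sulfur stands apart with its two oxygens, and the carbons form an open chain. So C6-S3 and C9-S3 both break. C6-C1 rises to a double bond, C5-C9 rises to a double bond, and C1-C5 drops to a single bond.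

The step drawn here, read from left to right, is a cheletropic loss of sulfur dioxide from a 3-sulfolene to a diene.

The saddle point and the minima on both sides were optimised at B3LYP-D3(BJ)/def2-SVP, and every other level here is a single point on those geometries. Two questions are open. What does the geometry's own level give for this step? And what does each of the other levels give on the same structures?

Take the first question now. Throughout, energies are given in electronic energy at B3LYP-D3(BJ)/def2-SVP in the gas phase, unless something else is named, and a barrier is counted from the reactant at its lowest located minimum. The step has a barrier in electronic energy above the reactant at its lowest located minimum at B3LYP-D3(BJ)/def2-SVP in the gas phase that comes to 23.9 kcal/mol. For the two sides, the calculation finds a reaction energy of 12.8 kcal/mol in electronic energy between the separate, relaxed molecules of the two sides at B3LYP-D3(BJ)/def2-SVP in the gas phase.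

Now for the second question. The next level keeps the name of the first and exchanges the basis set alone. Here the step has a barrier in electronic energy above the reactant at its lowest located minimum at B3LYP-D3(BJ)/def2-TZVP//B3LYP-D3(BJ)/def2-SVP in the gas phase that comes to 29.1 kcal/mol. Its two sides stand at a reaction energy of 16.9 kcal/mol in electronic energy between the separate, relaxed molecules of the two sides at B3LYP-D3(BJ)/def2-TZVP//B3LYP-D3(BJ)/def2-SVP in the gas phase. Set against B3LYP-D3(BJ)/def2-SVP, B3LYP-D3(BJ)/def2-TZVP//B3LYP-D3(BJ)/def2-SVP raises the barrier, counted from the reactant at its lowest located minimum, by 5.2 kcal/mol, both in electronic energy in the gas phase.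

Three further levels share that basis set, each with a functional of its own. With the first of them, the step has a barrier in electronic energy above the reactant at its lowest located minimum at M06-2X/def2-TZVP//B3LYP-D3(BJ)/def2-SVP in the gas phase that comes to 36.3 kcal/mol. Between its two sides lies a reaction energy of 20.6 kcal/mol in electronic energy between the separate, relaxed molecules of the two sides at M06-2X/def2-TZVP//B3LYP-D3(BJ)/def2-SVP in the gas phase. Set against B3LYP-D3(BJ)/def2-SVP, M06-2X/def2-TZVP//B3LYP-D3(BJ)/def2-SVP raises the barrier, counted from the reactant at its lowest located minimum, by 12.5 kcal/mol, both in electronic energy in the gas phase.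

With the second, the same saddle point stands at a barrier in electronic energy above the reactant at its lowest located minimum at PBE0-D3(BJ)/def2-TZVP//B3LYP-D3(BJ)/def2-SVP in the gas phase that comes to 36.9 kcal/mol. The two sides come with a reaction energy of 28.9 kcal/mol in electronic energy between the separate, relaxed molecules of the two sides at PBE0-D3(BJ)/def2-TZVP//B3LYP-D3(BJ)/def2-SVP in the gas phase. Set against B3LYP-D3(BJ)/def2-SVP, PBE0-D3(BJ)/def2-TZVP//B3LYP-D3(BJ)/def2-SVP raises the barrier, counted from the reactant at its lowest located minimum, by 13.0 kcal/mol, both in electronic energy in the gas phase.

The single point of the third yields a barrier in electronic energy above the reactant at its lowest located minimum at ωB97M-V/def2-TZVP//B3LYP-D3(BJ)/def2-SVP in the gas phase that comes to 38.4 kcal/mol. For the two sides it yields a reaction energy of 21.0 kcal/mol in electronic energy between the separate, relaxed molecules of the two sides at ωB97M-V/def2-TZVP//B3LYP-D3(BJ)/def2-SVP in the gas phase. Set against B3LYP-D3(BJ)/def2-SVP, ωB97M-V/def2-TZVP//B3LYP-D3(BJ)/def2-SVP raises the barrier, counted from the reactant at its lowest located minimum, by 14.5 kcal/mol, both in electronic energy in the gas phase.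

One level remains, and it returns to the basis set of the geometry's own level. The step has a barrier in electronic energy above the reactant at its lowest located minimum at ωB97X-D/def2-SVP//B3LYP-D3(BJ)/def2-SVP in the gas phase that comes to 32.9 kcal/mol. The two sides stand at a reaction energy of 16.2 kcal/mol in electronic energy between the separate, relaxed molecules of the two sides at ωB97X-D/def2-SVP//B3LYP-D3(BJ)/def2-SVP in the gas phase. Set against B3LYP-D3(BJ)/def2-SVP, ωB97X-D/def2-SVP//B3LYP-D3(BJ)/def2-SVP raises the barrier, counted from the reactant at its lowest located minimum, by 9.1 kcal/mol, both in electronic energy in the gas phase.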